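Exam question: how high is the barrier of this step at each level of theory available, and what shift does each level bring against the level of the geometry?

In `CC(C)(C)[C:6]#[N+:5][N-:3]C.OC[C:7]#[CH:9]>>CC(C)(C)[c:6]1[n:5][n:3](C)[cH:9][c:7]1CO`, a tert-butyl group sits on C6 and a methyl group sits on N3, with N5 between them, formally positive, and N3 formally negative. On the other partner, C7 carries the hydroxymethyl group and C9 is the terminal alkyne carbon with its hydrogen. Two bonds form: C6-C7 and N3-C9. The drawn product thus holds a ring of five atoms, N3, N5, C6, C7 and C9, and keeps the tert-butyl group on C6 and the hydroxymethyl group on C7. The step drawn here, read from left to right, is a 1,3-dipolar cycloaddition of a nitrile imine to an alkyne. At the saddle point the reacting atoms form a ring of five atoms.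

The saddle point and the minima on both sides were optimised at B3LYP-D3(BJ)/def2-SVP, and each of the four further levels is a single point on those structures. What does it cost to reach this saddle point, and what does each level say about that cost? Energies are given in electronic energy at B3LYP-D3(BJ)/def2-SVP in the gas phase and a barrier is counted from the separated molecules, unless something else is named. The level of the optimisation itself yields a barrier that comes to 2.6 kcal/mol in electronic energy above the separated molecules at B3LYP-D3(BJ)/def2-SVP in the gas phase. The first single point brings a barrier that comes to 8.3 kcal/mol in electronic energy above the separated molecules at B3LYP/6-31G(d)//B3LYP-D3(BJ)/def2-SVP in the gas phase. The second single point has a barrier that comes to 5.6 kcal/mol in electronic energy above the separated molecules at M06-2X/6-311+G(d,p)//B3LYP-D3(BJ)/def2-SVP in the gas phase. The third, on a different basis set, has a barrier that comes to 7.3 kcal/mol in electronic energy above the separated molecules at M06-2X/def2-TZVP//B3LYP-D3(BJ)/def2-SVP in the gas phase. The fourth single point brings a barrier that comes to 5.1 kcal/mol in electronic energy above the separated molecules at ωB97X-D/def2-SVP//B3LYP-D3(BJ)/def2-SVP in the gas phase.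

The product side is the other end of the path. What energy separates it from the reactants on these same structures? The level of the optimisation yields a reaction energy that comes to -113.5 kcal/mol in electronic energy between the separate, relaxed molecules of the two sides at B3LYP-D3(BJ)/def2-SVP in the gas phase. The first single point brings a reaction energy that comes to -104.4 kcal/mol in electronic energy between the separate, relaxed molecules of the two sides at B3LYP/6-31G(d)//B3LYP-D3(BJ)/def2-SVP in the gas phase. The second has a reaction energy that comes to -111.8 kcal/mol in electronic energy between the separate, relaxed molecules of the two sides at M06-2X/6-311+G(d,p)//B3LYP-D3(BJ)/def2-SVP in the gas phase. The third has a reaction energy that comes to -109.8 kcal/mol in electronic energy between the separate, relaxed molecules of the two sides at M06-2X/def2-TZVP//B3LYP-D3(BJ)/def2-SVP in the gas phase. The fourth brings a reaction energy that comes to -122.7 kcal/mol in electronic energy between the separate, relaxed molecules of the two sides at ωB97X-D/def2-SVP//B3LYP-D3(BJ)/def2-SVP in the gas phase.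

What remains is the shift of the barrier for each single point, taken in the same order. To begin with, going from B3LYP-D3(BJ)/def2-SVP to B3LYP/6-31G(d)//B3LYP-D3(BJ)/def2-SVP, in electronic energy in the gas phase, raises the barrier, counted from the separated molecules, by 5.7 kcal/mol. Next, going from B3LYP-D3(BJ)/def2-SVP to M06-2X/6-311+G(d,p)//B3LYP-D3(BJ)/def2-SVP, in electronic energy in the gas phase, raises the barrier, counted from the separated molecules, by 3.0 kcal/mol. For the third single point, going from B3LYP-D3(BJ)/def2-SVP to M06-2X/def2-TZVP//B3LYP-D3(BJ)/def2-SVP, in electronic energy in the gas phase, raises the barrier, counted from the separated molecules, by 4.7 kcal/mol. Finally, going from B3LYP-D3(BJ)/def2-SVP to ωB97X-D/def2-SVP//B3LYP-D3(BJ)/def2-SVP, in electronic energy in the gas phase, raises the barrier, counted from the separated molecules, by 2.5 kcal/mol.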